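`[RhH:1]<-1(<-[P](C)(c2ccccc2)C)(<-[C-:3]#[O+])(<-[C-]#[O+])<-[CH2:5]=[CH:4]1[C@]1(O)[C@@H](CO)O[C@@H](n2c3c(c(N)ncn3)nc2)[C@@H]1O`

What stays the same on both sides of this step is the whole nucleoside frame: the sugar ring with its ring oxygen, its hydroxymethyl arm, its hydroxyl groups and the adenine base on the carbon beside the ring oxygen, all with their stereocentres untouched. The only link from that frame to the action is the ring carbon that carries a hydroxyl group and C4. Here is the step, a rhodium hydride with the vinyl group of this vinyl nucleoside on the metal: `[RhH:1]<-1(<-[P](C)(c2ccccc2)C)(<-[C-:3]#[O+])(<-[C-]#[O+])<-[CH2:5]=[CH:4]1[C@]1(O)[C@@H](CO)O[C@@H](n2c3c(c(N)ncn3)nc2)[C@@H]1O>>[Rh:1](<-[C-:3]#[O+])(<-[P](C)(c1ccccc1)C)(<-[C-]#[O+])[C@H:4]([C@@]1(O)[C@H]([C@H](n2c3ncnc(N)c3nc2)O[C@@H]1CO)O)[CH3:5]`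

What happens here is a hydride shift from rhodium to the end carbon of a bound alkene. Reading the labels, H1 sits on Rh1, C4 and C5 are the alkene carbons, with C5 the terminal one bearing hydrogens of its own, and C3 is the carbon of a carbon monoxide ligand. OrbMol v2 (a neural network potential) yielded coordinates and energies. Arrows mark ligand atoms that lend electrons to the metal, and arrows from neighbouring carbons stand for one side-on hold. At the start Rh1 carries dimethylphenylphosphine and two carbon monoxide ligands. By the drawing, C5-H1 forms, and Rh1-H1 and Rh1-C5 break. After the step C4 stays bonded to Rh1 and C5 ends as a methyl group, which leaves the metal with an alkyl in place of the hydride.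

Does the alkene sit ready for the hydrogen to pass over, or must it move first? At the start the alkene lies across the line from Rh1 to H1, so its turn is part of the climb. How far has H1 travelled at the top of the climb? Rh1-H1 moves from 1.56 Å in the reactant form to 1.62 Å at the saddle point, and C5-H1 moves from 1.62 Å at the saddle to 1.09 Å in the product form. What triangle do the metal, H1 and C5 make there? The angle Rh1-H1-C5 is 87° in the transition structure. How does the metal hold the alkene carbons at that point? Rh1-C5 is 2.23 Å in the transition state, and at the transition state Rh1-C4 reads 2.13 Å. What happens to the alkene bond along the way? C4-C5 is 1.40 Å in the reactant form, 1.43 Å at the transition state and 1.53 Å in the product form. Does the carbon monoxide ligand at C3 feel the change? At the saddle point Rh1-C3 comes to 1.97 Å; it is 1.94 Å in the reactant form and 1.89 Å in the product form.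

That covers the shape, and the energies come next. OrbMol v2 was fitted to ωB97M-V/def2-TZVPD, and a small network trained at that level on similar steps corrected the electronic energies. Here is how to read them. The scale is gas-phase electronic energy, from the starting form. The climb runs up to a saddle point 14.9 kcal/mol above the start. The barrier rests on a single initial conformer. The end lies 3.8 kcal/mol below the start. The same profile gives a barrier that comes to 18.7 kcal/mol for the way back. A note to myself: zero-point energy is not part of the electronic energies, while a hydrogen moves in this step. Also, forms with the ligands rearranged were not computed.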